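The forecaster saw the drawn structures, the list of bonds that change, the level and the medium, and it saw no number from the calculation. The reaction on the page is `O=[C:5]([N:4]=[N+:9]=[N-:1])[C:6]1(c2ccc(Cl)cc2)CC1>>[N:1]#[N:9].O=[C:5]=[N:4][C:6]1(c2ccc(Cl)cc2)CC1`. The step drawn here, read from left to right, is a Curtius rearrangement. One ring in the starting molecule is a three-membered carbon ring, and one of its carbons also bears a para-chlorophenyl group. That carbon is C6, and it is bonded to C5, which carries the oxygen and N4. From N4 the chain of nitrogens runs on through N9 to N1. Reading across the arrow, C6-C5 breaks, N4-N9 breaks and C6-N4 forms, so C6 moves from C5 onto N4. N9 and N1 leave as dinitrogen, with N9-N1 rising from a double to a triple bond, and C5-N4 gains double-bond character.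

The forecaster reasoned that C6 would hand its electron pair to N4 as N9 pulled away. It thought that the aryl ring and the three-membered ring would both help the carbon in flight. It expected a barrier somewhat under that of a simple primary alkyl case. It also reasoned that one concerted motion would still demand considerable reorganisation. For the geometry, the forecaster expected N4-N9 to be clearly stretched at the transition state. C6-C5 should be elongated and still intact, with C6 bridging C5 and N4. It concluded that bond breaking would have gone a good way, while the new bond would be only partly formed. The transition state should therefore lie roughly midway along the path.

Now for the calculation, starting with the height of the climb. Barriers are counted from the minimum at the reactant end of the path; unless something else is named they are given in electronic energy, in the gas phase, at ωB97M-V/def2-TZVP//B3LYP-D3(BJ)/def2-SVP. The climb comes out as a 29.6 kcal/mol barrier in electronic energy above the minimum at the reactant end of the path at ωB97M-V/def2-TZVP//B3LYP-D3(BJ)/def2-SVP in the gas phase. The blind forecast of 27.0 kcal/mol for the barrier in electronic energy above the minimum at the reactant end of the path at ωB97M-V/def2-TZVP//B3LYP-D3(BJ)/def2-SVP in the gas phase lies 2.6 kcal/mol under the calculated value. The step as a whole has a reaction energy in electronic energy between the minima at the two ends of the path at ωB97M-V/def2-TZVP//B3LYP-D3(BJ)/def2-SVP in the gas phase that comes to -52.5 kcal/mol.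

Next comes the saddle point itself, which has a single imaginary frequency of 567i cm-1, and the path runs in one stage. Of the stretching of the three forming and breaking bonds in the imaginary mode, N4-N9 makes up 72%. Of the stretching of the three forming and breaking bonds in the imaginary mode, C6-C5 makes up 3%.

The carbon side of the migration comes next, with C6-C5 measuring 1.50 Å at the reactant end of the path and then C6-C5 measuring 1.58 Å at the transition state. The forecast of 1.80 Å for C6-C5 is 0.22 Å longer than the calculated value. On the nitrogen side, the optimised structures have N4-N9 measuring 1.24 Å at the reactant end of the path and then N4-N9 measuring 1.77 Å at the transition state. The forecast of 1.65 Å for N4-N9 is 0.12 Å shorter than the calculated value and counts as a hit. The new bond to the migrating carbon appears with C6-N4 measuring 2.17 Å and ends with C6-N4 measuring 1.43 Å at the product end of the path.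

To see how far each bond has come, lengths alone are a poor guide for a chemist comparing different kinds of bond. By bond order is meant the Wiberg bond order in the IAO basis, by charge the IAO charge, at B3LYP-D3(BJ)/def2-SVP. The three bonds that form or break show a bond order of 0.51 for N4-N9 at the transition state, a bond order of 0.76 for C6-C5 and a bond order of 0.16 for C6-N4. Beside these stand a bond order of 1.44 for C5-N4 and a bond order of 2.86 for N9-N1. N4-N9 has covered 65% of the way to its product bond order. C6-C5 has covered 23% of the way to its product bond order, and C6-N4 has covered 15% of the way to its product bond order. On average the three forming and breaking bonds stand at 34% of their change in bond order. Along the path C6-C5 lags behind N4-N9, and along the path C6-N4 lags behind N4-N9. The blind forecast that the transition state would be central does not hold: the saddle point is early.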